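`[H]/N=C\[N+:7](C)([O-:6])[CH:8](C)C`

C8-O6 and C8-N7 are the two bonds in question in `[H]/N=C\[N+:7](C)([O-:6])[CH:8](C)C>>[H]/N=C\[N:7](C)[O:6][CH:8](C)C`. The steps classed with this one are steps that start from one molecule, taken from a public data set and computed anew; they share one pattern of bonds with it: a carbon-oxygen bond forms and a carbon-nitrogen bond breaks. The sorting looks at the changing bonds and at which of them share an atom, at nothing beyond in the molecule; the members hold up to 10 non-hydrogen atoms.

What is the starting molecule? It is an amine oxide of eight non-hydrogen atoms, neutral overall, with two formal charges on neighbouring atoms: a positive one on N7 and a negative one on O6.

What surrounds N7? This nitrogen carries four single bonds. They lead to O6, to C8, to a methyl group, and to a carbon that bears one hydrogen and a double bond to a second nitrogen. That second nitrogen bears a hydrogen of its own.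

What surrounds the other two reacting atoms? C8 is the central carbon of an isopropyl group: it bears one hydrogen, two methyl groups and N7. O6 is bonded to N7 alone.

Which bonds change? O6 and C8 are both attached to N7 in the reactant, and C8 exchanges one of these neighbours for the other: C8-N7 breaks and C8-O6 forms in the same step.

What is new in the product? The new bond gives O6 a second single bond, and O6 carries no formal charge now. N7 bears three bonds and is uncharged as well, and C8 now bears O6.

One level throughout, B3LYP-D3(BJ)/def2-SVP, geometries and harmonic frequencies included; 298.15 K, an ideal gas at 1 atm; in this class one molecule passes through the saddle point; each barrier is taken from the minimum at the reactant end of the path. Three terms lead from the electronic barrier to the free energy of activation: zero-point energy, thermal enthalpy, and minus the temperature times the entropy, each as a change. In free energy the barrier of this step reads 45.0 kcal/mol, in electronic energy 47.8 kcal/mol: they differ by the correction, -2.8 kcal/mol. Taken alone the entropy term amounts to -0.6 kcal/mol; with one molecule, translation is kept and rotation nearly so, and what changes is vibration. 137 of this class's steps give a median correction of -2.3 kcal/mol; their middle four fifths span -3.4 kcal/mol to -0.6 kcal/mol; the step told here lies inside that range. To estimate a further step of this class, take 2.3 kcal/mol off its electronic barrier and expect to be within 1.7 kcal/mol, as for at least four in five counted steps. Checked on this step itself: 45.5 kcal/mol from the rule, 45.0 kcal/mol from the calculation, a distance of 0.5 kcal/mol, inside the margin.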